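In `CC1OC[CH2:7][O:2]1` a five-membered ring holds two oxygen atoms, both bonded to the carbon that bears the methyl group, and two methylene groups that close the ring on the other side. The reacting carbon, C7, is one of these methylene carbons. It carries the two hydrogen atoms H7a and H7b, and its ring neighbours are the oxygen O2 and the other methylene carbon. The labelled reaction is `CC1OC[CH2:7][O:2]1>>C[C@@H]1OC[C-:7]=[O+:2]1.[H][H]`. Both hydrogen atoms leave the same carbon: C7-H7a breaks, C7-H7b breaks, and H7a-H7b forms, so that dihydrogen `[H][H]` departs. What remains is `C[C@@H]1OC[C-:7]=[O+:2]1`, in which C7 has no hydrogen, bears a formal negative charge and is drawn with a double bond to O2, which bears a formal positive charge; O2-C7 gains double-bond character. At the saddle point C7, H7a and H7b form a three-membered ring of reacting atoms, and the changing bond O2-C7 lies outside that ring.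

The saddle point and the minima on both sides of it were optimised at B3LYP-D3(BJ)/def2-SVP, and each other level enters as a single point on those structures. How high is the barrier for taking two hydrogen atoms from one carbon, and how far does the number depend on the level that is named with it? The convention comes first: barriers are counted from the minimum at the reactant end of the path; unless something else is named they are given in electronic energy, in the gas phase, at B3LYP-D3(BJ)/def2-SVP. For the barrier itself, the barrier in electronic energy above the minimum at the reactant end of the path in the gas phase, always with the saddle point and the minima on both sides as optimised at B3LYP-D3(BJ)/def2-SVP, comes to 83.6 kcal/mol at B3LYP-D3(BJ)/def2-SVP, 84.4 kcal/mol at B3LYP/def2-SVP and 90.1 kcal/mol at M06-2X/def2-TZVP.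

How far above the reactant does the product pair lie? At the geometry's own level the calculation gives a reaction energy in electronic energy between the minima at the two ends of the path at B3LYP-D3(BJ)/def2-SVP in the gas phase that comes to 70.5 kcal/mol. The single point with the dispersion term left out yields a reaction energy in electronic energy between the minima at the two ends of the path at B3LYP/def2-SVP//B3LYP-D3(BJ)/def2-SVP in the gas phase that comes to 69.9 kcal/mol. The third level returns a reaction energy in electronic energy between the minima at the two ends of the path at M06-2X/def2-TZVP//B3LYP-D3(BJ)/def2-SVP in the gas phase that comes to 71.0 kcal/mol.

There remain the shifts of the barrier against the geometry's own level, taken in the same order. For the first of the two single points, in electronic energy in the gas phase, the change from B3LYP-D3(BJ)/def2-SVP to B3LYP/def2-SVP//B3LYP-D3(BJ)/def2-SVP moves the barrier, counted from the minimum at the reactant end of the path, by 0.9 kcal/mol, which counts as about the same. For the second, in electronic energy in the gas phase, the change from B3LYP-D3(BJ)/def2-SVP to M06-2X/def2-TZVP//B3LYP-D3(BJ)/def2-SVP raises the barrier, counted from the minimum at the reactant end of the path, by 6.6 kcal/mol.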